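The ring of `O=Cc1ccc([C:8]2=[CH:1][C:4](=[O:10])[C:6](=[O:5])[O:7]2)cc1` has five members: the four carbons C8, C1, C4 and C6, and the oxygen O7. C8 carries a benzene ring with a formyl group at the para position, and it is bonded to O7 in the ring. C1 bears the only hydrogen of the five-membered ring. C4 and C6 are neighbouring carbonyl carbons, with O10 on C4 and O5 on C6, and C6 is the ring partner of O7.

With these labels the step is drawn as `O=Cc1ccc([C:8]2=[CH:1][C:4](=[O:10])[C:6](=[O:5])[O:7]2)cc1>>O=Cc1ccc([C:8]([CH:1]=[C:4]=[O:10])=[O:7])cc1.[C-:6]#[O+:5]`. The step drawn here, read from left to right, is a loss of carbon monoxide from a furan-2,3-dione to an alpha-oxoketene.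

The right-hand side holds a chain in which C1 links the ketone carbon C8 to the ketene carbon C4, beside carbon monoxide made of C6 and O5. Two bonds break, O7-C6 and C6-C4. C6-O5 rises to a triple bond, O7-C8 rises to a double bond, C4-C1 rises to a double bond, and C1-C8 drops to a single bond.

The saddle point of this step and the minima on both sides were optimised at B3LYP-D3(BJ)/def2-SVP, and B3LYP/6-31G(d) and PBE0-D3(BJ)/def2-SVP are single points on those geometries. How high is the barrier at each of these levels? How far does each single point stand from the level of the geometries?

The level is B3LYP-D3(BJ)/def2-SVP in the gas phase and the energies are given in electronic energy, unless something else is named; a barrier is counted from the reactant at its lowest located minimum. For the saddle point, the calculation gives a 28.1 kcal/mol barrier in electronic energy above the reactant at its lowest located minimum at B3LYP-D3(BJ)/def2-SVP in the gas phase. The first single point comes to a 27.3 kcal/mol barrier in electronic energy above the reactant at its lowest located minimum at B3LYP/6-31G(d)//B3LYP-D3(BJ)/def2-SVP in the gas phase. The second single point yields a 34.3 kcal/mol barrier in electronic energy above the reactant at its lowest located minimum at PBE0-D3(BJ)/def2-SVP//B3LYP-D3(BJ)/def2-SVP in the gas phase.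

What separates the two sides of the step? The calculation arrives at a reaction energy of 21.8 kcal/mol in electronic energy between the separate, relaxed molecules of the two sides at B3LYP-D3(BJ)/def2-SVP in the gas phase. The first single point has a reaction energy of 19.1 kcal/mol in electronic energy between the separate, relaxed molecules of the two sides at B3LYP/6-31G(d)//B3LYP-D3(BJ)/def2-SVP in the gas phase. The second single point has a reaction energy of 29.6 kcal/mol in electronic energy between the separate, relaxed molecules of the two sides at PBE0-D3(BJ)/def2-SVP//B3LYP-D3(BJ)/def2-SVP in the gas phase.

There remains the distance of each single-point barrier from the barrier at the level of the geometries. Set against B3LYP-D3(BJ)/def2-SVP, B3LYP/6-31G(d)//B3LYP-D3(BJ)/def2-SVP moves the barrier, counted from the reactant at its lowest located minimum, by 0.7 kcal/mol, which counts as about the same, both in electronic energy in the gas phase. For the second single point, set against B3LYP-D3(BJ)/def2-SVP, PBE0-D3(BJ)/def2-SVP//B3LYP-D3(BJ)/def2-SVP raises the barrier, counted from the reactant at its lowest located minimum, by 6.2 kcal/mol, both in electronic energy in the gas phase. Outside that comparison, ωB97M-V/def2-TZVP, which benchmarks usually find more accurate, gives this step a barrier of 27.7 kcal/mol and a reaction energy of +13.7 kcal/mol on the same geometries.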